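`C[CH:5]1C/[C:9]1=N\O.O=[C:4]=[NH:7]`

Take the bonds that have to be made and broken, C5-C4, N7-C9 and C5-C9, and find them for yourself in `C[CH:5]1C/[C:9]1=N\O.O=[C:4]=[NH:7]>>C[CH:5]1C/[C:9](=N\O)[NH:7][C:4]1=O`. A carbon-carbon bond forms, a carbon-nitrogen bond forms, a carbon-carbon bond breaks and a carbon-nitrogen double bond becomes a single bond: this pattern the step shares with the other members of its class, steps that start from two molecules, all from a public data set, all recomputed alike. The sorting looks at the changing bonds and at which of them share an atom, at nothing beyond in the molecules; the members hold up to 10 non-hydrogen atoms. What are you looking at? The left-hand molecule is a three-membered carbon ring: C5 bears a methyl group and a hydrogen, C9 bears the oxime group through a carbon-nitrogen double bond, and a methylene carbon joins the two. Its partner is isocyanic acid, with C4 in the middle, doubly bonded to oxygen on one side and to N7 on the other, and N7 carrying one hydrogen. Which bond goes? C5-C9 breaks, and that opens the three-membered ring between the methyl-bearing carbon and the oxime carbon. C5-C4 forms, N7-C9 forms, and N7-C4 drops to a single bond. At the saddle point the reacting atoms C5, C4, N7 and C9 form a ring of four atoms. What do you get? A five-membered ring of C5, the methylene carbon, C9, N7 and C4, in which C4 is a carbonyl carbon bonded to C5 and N7, and N7 is an amide nitrogen bearing its hydrogen and bonded to C9. Counted from the separated molecules: electronic energies, gas phase, geometries from B3LYP-D3(BJ)/def2-SVP throughout. This step's barrier is 58.4 kcal/mol at B3LYP-D3(BJ)/def2-SVP and 61.8 kcal/mol at ωB97M-V/def2-TZVP: it moves by +3.4 kcal/mol. For that change the class's median is +5.5 kcal/mol over 44 steps computed alike; eight of ten lie between +3.4 kcal/mol and +7.5 kcal/mol; this step lies at the lower edge of that span. The barrier at B3LYP-D3(BJ)/def2-SVP with the class's median added came within 2.1 kcal/mol of the barrier at ωB97M-V/def2-TZVP in eight of ten or more of these steps: allow for as much on a next step of the class. This step's own barriers, 58.4 kcal/mol at B3LYP-D3(BJ)/def2-SVP and 61.8 kcal/mol at ωB97M-V/def2-TZVP, differ by 3.4 kcal/mol; the sum with the median, 63.9 kcal/mol, is 2.1 kcal/mol off, within the allowance. The 44 steps counted include this step.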